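The forecaster thought first of a group hopping along a short chain. I start from the same drawing. The reactant is `N[O:5][C:3](=O)[N:2]=[C:9](N)N`. The product is `N[O:5][C:9](N)(N)[N:2]=[C:3]=O`. O5 carries an amino group and sits on C3. C3 is joined to N2, and N2 is joined to C9, which bears two amino groups. In the product O5 sits on C9. I commit to the bookkeeping. C3-O5 breaks. C9-O5 forms. C9-N2 drops to a single bond. C3-N2 rises to a double bond. The reacting atoms C3, N2, C9 and O5 close a ring of four atoms at the saddle point. No hydrogen moves.

Now the forecaster's reasoning. The forecaster reasoned that a shift through a four-membered ring with no helper would be intrinsically costly. It reasoned that the reactant would be stabilised by conjugation running from the carbonyl group across N2 to C9. The forecaster argued that the product would give up this delocalisation, so the step should run uphill. From that the forecaster inferred that the transition state would be late. The forecaster pictured the oxygen closer to C9 than to C3, with the forming bond expected to be fairly short and the breaking bond expected to be well stretched. It reasoned that the amino groups on C9 would resist the incoming oxygen and that this should add to the barrier.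

I go to the calculation, geometry before energy. I take the forming bond. The calculation gives C9-O5 measuring 1.95 Å at the transition state, against C9-O5 measuring 1.44 Å at the product end of the path. On this distance: the blind forecast of 1.78 Å for C9-O5 at the transition state came out 0.17 Å too short. Next the breaking bond. The calculation gives C3-O5 measuring 1.97 Å, against C3-O5 measuring 1.41 Å at the reactant end of the path. On this distance: the blind forecast of 2.00 Å for C3-O5 at the transition state came out 0.03 Å too long, which counts as a hit. The saddle point carries a single imaginary frequency of 350i cm-1. In that motion, C3-O5 makes up 64% of the stretching of the two forming and breaking bonds in the imaginary mode.

Now I ask how far each bond has changed. One convention is needed here: charges are IAO charges and bond orders are Wiberg bond orders in the IAO basis, at B3LYP-D3(BJ)/def2-SVP. The calculation gives a C9-O5 bond order of 0.35 at the transition state and a C3-O5 bond order of 0.29. Along the bridge it gives a C9-N2 bond order of 1.05 and a C3-N2 bond order of 1.66. In terms of progress, C9-O5 has covered 40% of the way to its product bond order. For the other bond, C3-O5 has covered 70% of the way to its product bond order. According to the calculation, on average the two forming and breaking bonds stand at 55% of their change in bond order. On the position of the saddle point: the blind forecast that the transition state would be late does not hold: the transition state is central.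

What does the migrating oxygen carry on the way? The calculation puts -0.31 e on O5 at the reactant end of the path and -0.48 e on O5 at the transition state.

Energy comes at the end. The convention: what follows is electronic energy at M06-2X/def2-TZVP on geometries from B3LYP-D3(BJ)/def2-SVP in the gas phase wherever nothing else is named, with each barrier counted from the minimum at the reactant end of the path. For the two ends, the calculation gives a reaction energy in electronic energy between the minima at the two ends of the path at M06-2X/def2-TZVP//B3LYP-D3(BJ)/def2-SVP in the gas phase that comes to 16.1 kcal/mol. How high is the climb? I note two other levels on the way. One calculation gives a barrier of 38.0 kcal/mol in electronic energy above the minimum at the reactant end of the path at B3LYP-D3(BJ)/def2-SVP in the gas phase. Another gives a barrier of 39.1 kcal/mol in electronic energy above the minimum at the reactant end of the path at ωB97M-V/def2-TZVP//B3LYP-D3(BJ)/def2-SVP in the gas phase. The one that counts for the comparison gives a barrier of 42.7 kcal/mol in electronic energy above the minimum at the reactant end of the path at M06-2X/def2-TZVP//B3LYP-D3(BJ)/def2-SVP in the gas phase. On the barrier: the blind forecast of 39.0 kcal/mol for the barrier in electronic energy above the minimum at the reactant end of the path at M06-2X/def2-TZVP//B3LYP-D3(BJ)/def2-SVP in the gas phase came out 3.7 kcal/mol too low.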